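`N#C[C:3]([CH:8]=[CH2:2])=[CH2:4].c1csc([CH:5]=[O:1])c1>>N#C[C:3]1=[CH:8][CH2:2][O:1][C@@H:5](c2cccs2)[CH2:4]1`

`C[C:3]([CH:8]=[CH2:2])=[CH2:4].c1csc([CH:5]=[O:1])c1>>C[C:3]1=[CH:8][CH2:2][O:1][C@H:5](c2cccs2)[CH2:4]1`

Read from left to right, both reactions drawn here are of one class: each is a hetero-Diels-Alder reaction of a diene with a heterodienophile.

The single change between the two structures is the group on C3: the cyano member carries a cyano group on that atom, and the methyl member carries a methyl group. Everything else in the drawings is shared, except that the products are drawn with opposite handedness at C5; that hand is arbitrary, as each reaction gives both enantiomers. Each diene is a chain of four carbons, running C4, C3, C8, C2, with double bonds at C4-C3 and C8-C2. The heterodienophile in both reactions is an aldehyde on a thiophene ring, whose aldehyde carbon C5 is double-bonded to O1 and attached to the ring carbon next to sulfur. Two bonds form in each reaction: C4-C5 and C2-O1. No bond is drawn as breaking. C4-C3, C8-C2 and C5-O1 each drop to a single bond, and C3-C8 rises to a double bond. The varied group therefore sits on an atom that acquires no new partner, directly next to C4, which does. Each product is a six-membered ring of O1, C2, C8, C3, C4 and C5, containing one oxygen and one carbon-carbon double bond. C5 bears the thiophene ring and is a stereocentre as drawn, while the cyano or methyl group stays on C3, now an end of the ring double bond.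

The kind of energy and the medium stay the same throughout: electronic energy, in the gas phase; the two barriers have one kind of zero: the separated molecules; both levels are asked on one set of geometries, optimised at B3LYP-D3(BJ)/def2-SVP; no lower barrier is named where the two lie within 1.0 kcal/mol.

At B3LYP-D3(BJ)/def2-SVP, the cyano member has a barrier of 20.9 kcal/mol and the methyl member one of 19.6 kcal/mol: the methyl member has the lower one, by 1.3 kcal/mol.

At ωB97M-V/def2-TZVP the barrier is 26.9 kcal/mol for the cyano member and 25.0 kcal/mol for the methyl member, a gap of 1.9 kcal/mol with the methyl member as the lower.

Going from B3LYP-D3(BJ)/def2-SVP to ωB97M-V/def2-TZVP, the barrier of the cyano member moves by +6.0 kcal/mol, that of the methyl member by +5.4 kcal/mol: the gap (the methyl member's barrier less the cyano member's) goes from -1.3 kcal/mol to -1.9 kcal/mol and so moves by 0.6 kcal/mol.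

For the 509 pairs counted in this class, which 516 reactions make up, a barrier's move has a median size of 5.1 kcal/mol, a gap's move one of 0.5 kcal/mol, and eight of ten gaps move by no more than 0.9 kcal/mol; where the gap is called at B3LYP-D3(BJ)/def2-SVP, in 357 pairs, the order holds at ωB97M-V/def2-TZVP in 331, turns in 1 and is too close to call in 25; this pair is among those counted.

When a further pair of the class is taken up, the estimate of the gap at ωB97M-V/def2-TZVP is the gap at B3LYP-D3(BJ)/def2-SVP, to within 0.9 kcal/mol in eight cases of ten; a barrier by itself moves by 5.1 kcal/mol in the median, at least twice as far as a gap (0.5 kcal/mol); these numbers are on the change of level alone, not on how true either level is.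

Here the gap moves by 0.6 kcal/mol and so lies within the 0.9 kcal/mol that eight of ten keep; the pair's order holds: the methyl member has the lower barrier at B3LYP-D3(BJ)/def2-SVP and at ωB97M-V/def2-TZVP.

How often such an estimate holds was counted on some computed cases of the class; for further cases it may hold less often.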